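`[CH:1]#[N+:6][CH2-:5].c1ccc(CC[C:3]#[CH:2])cc1>>c1ccc(CC[C:3]2=[CH:2][CH2:5][N:6]=[CH:1]2)cc1`

`[CH:1]#[N+:6][CH2-:5].FC[C:3]#[CH:2]>>FC[C:3]1=[CH:2][CH2:5][N:6]=[CH:1]1`

The two reactions drawn here belong to one class: read from left to right, each is a 1,3-dipolar cycloaddition of a nitrile ylide to an alkyne.

One thing differs: on the methylene carbon bonded to C3, the benzyl member has a benzyl group and the fluoro member has a fluorine atom. The changed group therefore sits one atom away from C3, on the carbon next to it, and that carbon takes no new bond.

Both members use the same nitrile ylide, a three-atom chain of C1, N6 and C5. Its triple bond is on the C1 side, the formal plus charge is on N6, and the formal minus charge is on C5, a methylene end. The partner in each member is a terminal alkyne: C2 is the end carbon with its hydrogen, and C3 is the inner carbon with the side chain.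

For both members, two bonds form: C1-C3 and C5-C2. Nothing breaks as drawn. The C3-C2 triple bond is drawn double in the product, and the triple bond of the ylide is drawn as a double bond too.

Each product is a neutral five-membered ring running C1, N6, C5, C2, C3, with one nitrogen in it and C5 as the ring methylene. The side chain stays on C3.

One set of geometries, from the gas phase, serves both media; which barrier is the lower is said only for gaps over 1.0 kcal/mol; a barrier means, for both members, the height above the separated molecules; the numbers compared are electronic energies at B3LYP-D3(BJ)/def2-SVP.

The benzyl member comes to a barrier of 5.4 kcal/mol in the gas phase, the fluoro member to one of 3.2 kcal/mol; the fluoro member's is the lower by 2.2 kcal/mol.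

In a conductor-like polarizable continuum model of acetonitrile the barrier is 8.7 kcal/mol for the benzyl member and 4.8 kcal/mol for the fluoro member; between the two lies a gap of 3.9 kcal/mol, the fluoro member being the lower.

With the change of medium the benzyl member's barrier moves by +3.3 kcal/mol and the fluoro member's by +1.6 kcal/mol; the gap between the two, counted as the fluoro member's barrier less the benzyl member's, changes from -2.2 kcal/mol to -3.9 kcal/mol, by 1.7 kcal/mol.

Taking the counted pairs of the class together, 136 pairs of 153 reactions, 1.8 kcal/mol is the median size of a barrier's move and 0.5 kcal/mol that of a gap's; eight of ten gaps move by 0.9 kcal/mol or less; where the gap is called in the gas phase, in 99 pairs, the order holds in the conductor-like model of acetonitrile in 89, turns in none and is too close to call in 10; this pair is among those counted.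

Where a further pair of the class comes in, the gap in the conductor-like model of acetonitrile is estimated as the gap in the gas phase, plus or minus 0.9 kcal/mol in eight cases of ten; a barrier by itself moves by 1.8 kcal/mol in the median, at least twice as far as a gap (0.5 kcal/mol); these numbers are on the change of medium alone, not on how true the continuum model is.

Here the gap moves by 1.7 kcal/mol and so lies beyond the 0.9 kcal/mol that eight of ten keep; the pair's order holds: the fluoro member has the lower barrier in the gas phase and in the conductor-like model of acetonitrile.

How often such an estimate holds was counted on some computed cases of the class; for further cases it may hold less often.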